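Notes to self on `CO[C:9]1=[CH:3][CH2:4]N(C)[CH2:6]1>>CO[c:9]1[cH:3][cH:4]n(C)[cH:6]1.[H][H]`, groups first, straight off the drawing. A methoxy group sits on C9, a methyl group sits on the ring nitrogen, and that nitrogen has C6 and C4 as its ring neighbours. As drawn, from left to right, this step is a loss of dihydrogen from a five-membered ring (a 1,4-elimination across the ring).

The reactant `CO[C:9]1=[CH:3][CH2:4]N(C)[CH2:6]1` has a ring of five atoms, one of them nitrogen, with one carbon-carbon double bond in it. Going round: C9 carries the methoxy oxygen and is double-bonded to C3. C3 carries one hydrogen and is singly bonded to C4. C4 is a methylene carbon, with H4 as one of its two hydrogens. Then comes the nitrogen, and then C6, another methylene carbon, with H6 as one of its two hydrogens and a single bond to C9. So the two carbons that give up hydrogen both sit directly on the nitrogen, one on each side of it, and carry no substituent beyond their hydrogens. The way round the ring from C4 to C6 runs either through the nitrogen alone or through C3 and C9.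

H4-C4 breaks and C6-H6 breaks. H4-H6 forms, and the two hydrogens leave as `[H][H]`, so one molecule gives two. Three ring bonds change order: C4-C3 rises to a double bond, C9-C6 rises to a double bond, and C3-C9 drops to a single bond. What is new in the product `CO[c:9]1[cH:3][cH:4]n(C)[cH:6]1` is the pyrrole ring, in which C6 and C4 each bear a single hydrogen. The bonds to the methoxy oxygen and to the nitrogen appear in no change.

Electronic energies in the gas phase, barriers from the reactant at its lowest located minimum; both levels on geometries from B3LYP-D3(BJ)/def2-SVP. The barrier of this step: 49.8 kcal/mol at B3LYP/def2-SVP; 48.1 kcal/mol at B3LYP-D3(BJ)/def2-SVP; the move, -1.7 kcal/mol. The 149 steps of its class computed alike show -1.5 kcal/mol in the median for that change, eight of ten between -2.1 kcal/mol and -0.9 kcal/mol: this step lies inside that span. For a next step of this class computed alike: add the class's median to the barrier at B3LYP/def2-SVP and allow for 0.6 kcal/mol: so near the sum came to the barrier at B3LYP-D3(BJ)/def2-SVP in eight of ten or more of these steps. For this step too the sum came within the allowance: 48.3 kcal/mol, 0.2 kcal/mol from its barrier at B3LYP-D3(BJ)/def2-SVP.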